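What the forecaster could see were the structures, the bonds that change, the level and the medium; what it could not see was any number of the calculation. The reaction as drawn is `CC1=CC(C)(C)Nc2c1cc(Cc1cnc(N)nc1N)cc2[S@@:4]([CH2:9][CH:1]=[CH2:8])=[O:5]>>[CH2:8]([CH:1]=[CH2:9])[O:5][S:4]c1cc(Cc2cnc(nc2N)N)cc2C(C)=CC(Nc12)(C)C`. This is a [2,3]-sigmatropic shift of an allyl sulfoxide. In the reactant, S4 carries O5, the aryl ring and an allyl group through C9, and the allyl double bond lies between C1 and C8. In the product, S4 carries the aryl ring and O5, O5 carries the allyl group through C8, and the allyl double bond lies between C1 and C9. The bond C8-O5 forms, C9-S4 breaks, and S4-O5 drops from a double to a single bond.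

From these structures one would expect a single concerted shift in which O5 attacks C8 while C9-S4 breaks. The forecaster reasoned that bond making and bond breaking would be closely synchronised, and it argued that a delocalised allyl fragment would keep the barrier down. The aryl group should help a little through conjugation with sulfur. A contact between the ring nitrogen's hydrogen and the sulfinyl oxygen should lower the energy of the reactant, and it should weaken partly as oxygen swings toward C8, which would add to the barrier. The forecaster pictured a somewhat late saddle point, so it expected C9-S4 to be stretched well beyond its normal length. It reasoned that C8-O5 would remain long there because oxygen is small, but that reason is mistaken, since a small atom makes shorter bonds.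

Both energies and geometries were obtained with OrbMol v2, a neural network potential. Counting starts at the starting minimum, with gas-phase electronic energy, unless noted. The two sides of the step differ by a reaction energy of -0.8 kcal/mol, from start to end of the path. Between them the step faces a 25.5 kcal/mol barrier. The blind guess of 23.0 kcal/mol for the barrier came out 2.5 kcal/mol too low. The path started from a single starting conformer.

The geometry of the saddle point comes next. GFN2-xTB supplied the bond orders, of Wiberg's kind. The allyl fragment shows a C1-C9 bond order of 1.50 at the transition state and a C8-C1 bond order of 1.45. The link between sulfur and oxygen carries an S4-O5 bond order of 1.56. The bonds that break and form carry a C9-S4 bond order of 0.37 and a C8-O5 bond order of 0.33.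

In lengths, the breaking bond has a C9-S4 separation of 1.83 Å at the reactant end and C9-S4 at 2.45 Å at the saddle. The guess of 2.40 Å for C9-S4 proved 0.05 Å too short. The optimised structures of the forming bond have C8-O5 at 1.44 Å in the path's last minimum and C8-O5 at 2.02 Å at the saddle. The guess of 2.05 Å for C8-O5 lay 0.03 Å too long. The potential was fitted to ωB97M-V in def2-TZVPD. A shift fitted to DFT on similar steps lowered the energy of the saddle point by three tenths of a kcal/mol. The sign of the gas-phase reaction energy is no guide to solution, where an allylic sulfoxide is as a rule favoured over its sulfenate, though less so with an electron-poor ring on sulfur.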